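I start with the drawing: `Clc1ccc(-c2ccc[c:1]([N+:5]#[C-:9])c2)cc1>>Clc1ccc(-c2ccc[c:1]([C:9]#[N:5])c2)cc1`. On the left, C1 is a carbon of a benzene ring. It carries N5, and N5 is triple-bonded to the terminal carbon C9. So the group on the ring is an isocyano group, with a formal plus charge on N5 and a formal minus charge on C9. Both ring neighbours of C1 carry a hydrogen. The second ring is attached meta to C1. That ring bears a chlorine para to the link between the rings. So the molecule has two benzene rings, joined by one single bond.

Now the right side. C1 carries C9, and C9 is triple-bonded to N5. The formal charges are gone, and the group on the ring is a cyano group. The chlorine and the link between the rings are drawn the same on both sides. I commit to what the drawing demands. C1-C9 forms. C1-N5 breaks. The triple link inside the group is drawn on both sides, so I give it no change.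

The step drawn here, read from left to right, is a rearrangement of an isocyanide to a nitrile.

I write down what is open. Where on the path does the transition state lie? Do C1-C9 and C1-N5 change together or one after the other? How high is the barrier? Where does the product end stand against the reactant end?

I fix my terms. Unless something else is named, an energy here is an electronic energy at B3LYP-D3(BJ)/def2-SVP in the gas phase, and a barrier is counted from the minimum at the reactant end of the path. Also, the bond orders are of Wiberg's kind, in the IAO basis.

Now I walk the path from the reactant side. My eyes go to C1 and to its two distances, one to C9 and one to N5. At 3% of the stretch of the path in which the bonds change the electronic energy at B3LYP-D3(BJ)/def2-SVP in the gas phase is 19.8 kcal/mol above the minimum at the reactant end of the path, with C1-C9 at 2.27 Å (bond order 0.06), C1-N5 at 1.43 Å (0.96).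

Next I take the two bonds one at a time, over the whole stretch. I begin with the new bond: C1-C9 is half changed at 54% of the stretch of the path in which the bonds change. Then I turn to the other bond: C1-N5 is half changed at 57% of that stretch.

Does the path pass through an intermediate on the way? The path runs in one stage.

So I look for the top. The transition state lies at 63% of the stretch of the path in which the bonds change. Judged by how far the bond changes have come, the transition state is late.

How high is that top? The climb comes out as a barrier of 42.2 kcal/mol in electronic energy above the minimum at the reactant end of the path at B3LYP-D3(BJ)/def2-SVP in the gas phase. Right beside it I set a barrier of 37.1 kcal/mol in electronic energy above the minimum at the reactant end of the path at ωB97M-V/def2-TZVP//B3LYP-D3(BJ)/def2-SVP in the gas phase.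

I go back to the atoms at the top. I read the same two distances from C1 again, each with its bond order. At 63% of the stretch of the path in which the bonds change the electronic energy at B3LYP-D3(BJ)/def2-SVP in the gas phase is 42.2 kcal/mol above the minimum at the reactant end of the path, with C1-C9 at 1.64 Å (bond order 0.68), C1-N5 at 1.79 Å (0.45).

The point at 63% of that stretch is not the path's end: its energy stands 61.4 kcal/mol above the minimum at the product end of the path. For the step as a whole, the calculation gives a reaction energy of -19.2 kcal/mol in electronic energy between the minima at the two ends of the path at B3LYP-D3(BJ)/def2-SVP in the gas phase.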